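The bonds that have to be made and broken are where we start, and the step on the board is `O=[C:1]1[CH2:2][CH:5]=[CH:6][C@@H:8](c2ccncc2)[O:7]1>>O=[C:1]=[O:7].c1cc(/[CH:8]=[CH:6]\[CH:5]=[CH2:2])ccn1`. Reading from left to right, C2-C1 breaks and C8-O7 breaks. The ring as drawn has six atoms: C1, C2, C5, C6, C8 and O7. C1 carries the carbonyl oxygen, and C8 carries the pyridine ring. Once C1 has lost its bond to C2, O7-C1 rises to a double bond, and C1 leaves with its two oxygens as carbon dioxide. In what stays behind, C2-C5 rises to a double bond, C6-C8 rises to a double bond, and C5-C6 drops to a single bond. We now have a chain of four carbons, C2, C5, C6 and C8, with the pyridine ring at the C8 end. Nothing new is joined anywhere: each of these bond changes links atoms that are already bonded on the left. The step drawn here, read from left to right, is a retro-hetero-Diels-Alder loss of carbon dioxide from a 3,6-dihydro-2-pyranone to a diene.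

So what do we want to know? How high is the saddle point of this step, and what is the energy between the two sides? And how far do those numbers differ from one level to the next? The saddle point and the minima on both sides were optimised at B3LYP-D3(BJ)/def2-SVP, and every other level here is a single point on those geometries. The level is B3LYP-D3(BJ)/def2-SVP in the gas phase and the energies are given in electronic energy, unless something else is named; a barrier is counted from the reactant at its lowest located minimum.

We begin at the level of the geometry. The saddle point stands at a 38.9 kcal/mol barrier in electronic energy above the reactant at its lowest located minimum at B3LYP-D3(BJ)/def2-SVP in the gas phase. For the two sides of the step, the calculation finds a -1.0 kcal/mol reaction energy in electronic energy between the separate, relaxed molecules of the two sides at B3LYP-D3(BJ)/def2-SVP in the gas phase.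

Now we keep the functional and change the basis set. This single point has a 37.6 kcal/mol barrier in electronic energy above the reactant at its lowest located minimum at B3LYP-D3(BJ)/6-31G(d)//B3LYP-D3(BJ)/def2-SVP in the gas phase. Its two sides stand at a -0.4 kcal/mol reaction energy in electronic energy between the separate, relaxed molecules of the two sides at B3LYP-D3(BJ)/6-31G(d)//B3LYP-D3(BJ)/def2-SVP in the gas phase. Going from B3LYP-D3(BJ)/def2-SVP to B3LYP-D3(BJ)/6-31G(d)//B3LYP-D3(BJ)/def2-SVP, in electronic energy in the gas phase, lowers the barrier, counted from the reactant at its lowest located minimum, by 1.3 kcal/mol.

Next we change the functional and take its two basis sets in turn. We write down a 48.8 kcal/mol barrier in electronic energy above the reactant at its lowest located minimum at M06-2X/6-31G(d)//B3LYP-D3(BJ)/def2-SVP in the gas phase. Beside it goes a 5.5 kcal/mol reaction energy in electronic energy between the separate, relaxed molecules of the two sides at M06-2X/6-31G(d)//B3LYP-D3(BJ)/def2-SVP in the gas phase. Going from B3LYP-D3(BJ)/def2-SVP to M06-2X/6-31G(d)//B3LYP-D3(BJ)/def2-SVP, in electronic energy in the gas phase, raises the barrier, counted from the reactant at its lowest located minimum, by 9.9 kcal/mol.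

Same functional, second basis set. The board now carries a 46.3 kcal/mol barrier in electronic energy above the reactant at its lowest located minimum at M06-2X/6-311+G(d,p)//B3LYP-D3(BJ)/def2-SVP in the gas phase. For the two sides we note a 0.2 kcal/mol reaction energy in electronic energy between the separate, relaxed molecules of the two sides at M06-2X/6-311+G(d,p)//B3LYP-D3(BJ)/def2-SVP in the gas phase. Going from B3LYP-D3(BJ)/def2-SVP to M06-2X/6-311+G(d,p)//B3LYP-D3(BJ)/def2-SVP, in electronic energy in the gas phase, raises the barrier, counted from the reactant at its lowest located minimum, by 7.4 kcal/mol.

One functional remains, with one basis set, on the same geometries. Here we have a 43.7 kcal/mol barrier in electronic energy above the reactant at its lowest located minimum at ωB97X-D/6-311+G(d,p)//B3LYP-D3(BJ)/def2-SVP in the gas phase. The two sides come with a -1.7 kcal/mol reaction energy in electronic energy between the separate, relaxed molecules of the two sides at ωB97X-D/6-311+G(d,p)//B3LYP-D3(BJ)/def2-SVP in the gas phase. Going from B3LYP-D3(BJ)/def2-SVP to ωB97X-D/6-311+G(d,p)//B3LYP-D3(BJ)/def2-SVP, in electronic energy in the gas phase, raises the barrier, counted from the reactant at its lowest located minimum, by 4.9 kcal/mol.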